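Looking at `COC(=O)[C@:5]12[C@@H](C)C[C@H:8]([CH:4]=[CH:9]1)[O:6][C:1]2=O>>COC(=O)[C:5]1=[CH:9][CH:4]=[CH:8]C[C@@H]1C.O=[C:1]=[O:6]`, the thought goes at once to the small molecule on the right of the arrow. The step drawn here, read from left to right, is a retro-Diels-Alder loss of carbon dioxide from the bicyclic adduct of a 2-pyrone and an alkene.

The left side is a bicycle. A six-membered carbon ring holds the C9-C4 double bond, and a lactone bridge runs across that ring from C5 through the carbonyl carbon C1 and the ring oxygen O6 to C8. C5 carries the ester group and has no hydrogen. The ring carbon next to C5 that is not C9 carries a methyl group, and a methylene joins that carbon to C8. Two bonds break, C5-C1 and C8-O6, and the bridge leaves as carbon dioxide. O6-C1 rises to a double bond. In the ring that stays behind, C5-C9 and C4-C8 each rise to a double bond, and C9-C4 drops to a single bond, so the product ring is a diene with the ester group on one end. Nothing changes at the methyl-bearing carbon as drawn.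

The forecaster reasoned that the very stable small molecule should pull the step along. It thought that the price would be two single bonds broken before the new double bonds are fully made. The forecaster judged that these two would settle the height of the barrier. The forecaster reasoned that the ester group on C5 should conjugate with the double bond growing at that carbon. It thought that this would help C5-C1 stretch further than the carbon-oxygen bond. The forecaster reasoned that O6 would already be part of the nascent carbon dioxide. It argued that the strong double bonds of that fragment should help the reaction along. The forecaster expected an uneven transition state, with C5-C1 the longer of the two and C8-O6 less extended. The forecaster assumed that the step would be close to even in electronic energy. It concluded that the transition state would be neither early nor late but central.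

Three questions now stand open: how high the barrier is, how long the two breaking bonds are at the transition state, and where that state lies along the path. The setting, unless another is named: electronic energy, ωB97M-V/def2-TZVP//B3LYP-D3(BJ)/def2-SVP, the gas phase, with a barrier measured from the minimum at the reactant end of the path. The calculation gives a barrier of 35.9 kcal/mol at ωB97M-V/def2-TZVP//B3LYP-D3(BJ)/def2-SVP in the gas phase, in electronic energy, above the minimum at the reactant end of the path. The blind forecast of 33.0 kcal/mol for the barrier in electronic energy above the minimum at the reactant end of the path at ωB97M-V/def2-TZVP//B3LYP-D3(BJ)/def2-SVP in the gas phase lies 2.9 kcal/mol under the calculated value. Over the whole path there is a reaction energy of -9.6 kcal/mol at ωB97M-V/def2-TZVP//B3LYP-D3(BJ)/def2-SVP in the gas phase, in electronic energy, between the minima at the two ends of the path. At this level and between these minima, the step is further downhill than the forecaster assumed.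

Now the saddle point itself, the s-trans one for the ester group on C5. It has a single imaginary frequency of 534i cm-1. The carbon-carbon bond comes up for inspection here, and the optimised structures have C5-C1 at 1.54 Å at the reactant end of the path and C5-C1 at 1.83 Å at the transition state. The forecast of 2.25 Å for C5-C1 is 0.42 Å longer than the calculated value. The carbon-oxygen bond is the next to look at, and the same two structures have C8-O6 at 1.46 Å at the reactant end of the path and C8-O6 at 2.14 Å at the transition state. The forecast of 2.02 Å for C8-O6 is 0.12 Å shorter than the calculated value and counts as a hit. The guess that C5-C1 would stretch further and be the longer of the two breaking bonds does not hold. Of the stretching of the two breaking bonds in the imaginary mode, C5-C1 makes up 63%.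

Lengths give one view of the saddle point, and bond orders give another. By bond order is meant the Wiberg bond order in the IAO basis, by charge the IAO charge, at B3LYP-D3(BJ)/def2-SVP. For the two breaking bonds, the bond order of C5-C1 at the transition state, 0.55, is larger than that of C8-O6, 0.28. C5-C1 stands at 39% of its change in bond order at the transition state, and C8-O6 stands at 69% of its change in bond order. Along the path C8-O6 changes before C5-C1. On the carbon ring the computed structure has C5-C9 with a bond order of 1.23 at the transition state and C4-C8 with a bond order of 1.40, next to C9-C4 with a bond order of 1.48. In the departing fragment it has O6-C1 with a bond order of 1.52. The calculation assigns a charge of -0.33 e on O6 at the reactant end of the path and a charge of -0.43 e on O6 at the transition state. For the carbon beside that oxygen the pair is a charge of 0.52 e on C1 at the reactant end of the path and a charge of 0.53 e on C1 at the transition state. The two breaking bonds have made 54% of their change in bond order on average, with a synchronicity of 0.72 at the transition state. The blind forecast that the transition state would be central holds: this is a central transition state.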